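`CO[C:2](=[CH2:8])[O:6][CH2:4]/[CH:7]=[CH:9]/CC(C)C`

When people quote "the barrier" of this rearrangement, which number do they mean, and from where is it counted?

Let us begin with the ring of atoms in which the bonds change, six of them: C8, C2, O6, C4, C7 and C9. You can trace that ring through the reaction as drawn: `CO[C:2](=[CH2:8])[O:6][CH2:4]/[CH:7]=[CH:9]/CC(C)C>>CO[C:2]([CH2:8][C@@H:9](CC(C)C)[CH:7]=[CH2:4])=[O:6]`. As drawn, from left to right, this step is a Claisen-type [3,3]-sigmatropic rearrangement of an allyl vinyl or allyl aryl ether, sulfide or amine.

Now read the two sides. On the left, C2 carries the methoxy group, a double bond to C8 and a single bond to O6. O6 is tied to C4, C4 to C7, and C7 is double-bonded to C9, which bears the branched alkyl chain. On the right, C8-C9 is a new bond, and O6-C4 is lost. C2-O6 rises to a double bond, so C2 ends up in an ester group. C8-C2 drops to a single bond. C4-C7 rises to a double bond, and C7-C9 drops to a single bond. In the calculation, the saddle point has the six atoms in a boat.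

That saddle point is one structure, yet several numbers can describe it. From which point is the count made? How far does the number move when the level changes on the same geometries? And how far when a continuum medium enters?

To fix our terms, the level is ωB97M-V/def2-TZVP//B3LYP-D3(BJ)/def2-SVP in the gas phase and the energies are given in electronic energy, unless something else is named; a barrier is counted from the reactant at its lowest located minimum. On that footing, the step has a barrier of 26.9 kcal/mol in electronic energy above the reactant at its lowest located minimum at ωB97M-V/def2-TZVP//B3LYP-D3(BJ)/def2-SVP in the gas phase.

The end of the path offers a second starting point for the count, a minimum of its own. The same saddle point then carries a barrier of 24.7 kcal/mol in electronic energy above the minimum at the reactant end of the path at ωB97M-V/def2-TZVP//B3LYP-D3(BJ)/def2-SVP in the gas phase.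

Next, keep the structures and vary the method: on the geometries optimised at B3LYP-D3(BJ)/def2-SVP, the saddle point's and those of the minima on both sides, the barrier in electronic energy above the reactant at its lowest located minimum in the gas phase comes to 21.8 kcal/mol at B3LYP-D3(BJ)/def2-SVP, 20.4 kcal/mol at B3LYP-D3(BJ)/6-31G(d), 24.9 kcal/mol at PBE0-D3(BJ)/def2-SVP, 23.7 kcal/mol at PBE0-D3(BJ)/def2-TZVP and 26.9 kcal/mol at ωB97M-V/def2-TZVP. Now compare the others with the level that optimised the geometries. Set against B3LYP-D3(BJ)/def2-SVP, B3LYP-D3(BJ)/6-31G(d)//B3LYP-D3(BJ)/def2-SVP lowers the barrier, counted from the reactant at its lowest located minimum, by 1.4 kcal/mol, both in electronic energy in the gas phase. Beside that, set against B3LYP-D3(BJ)/def2-SVP, PBE0-D3(BJ)/def2-SVP//B3LYP-D3(BJ)/def2-SVP raises the barrier, counted from the reactant at its lowest located minimum, by 3.1 kcal/mol, both in electronic energy in the gas phase. On the same footing, set against B3LYP-D3(BJ)/def2-SVP, PBE0-D3(BJ)/def2-TZVP//B3LYP-D3(BJ)/def2-SVP raises the barrier, counted from the reactant at its lowest located minimum, by 1.9 kcal/mol, both in electronic energy in the gas phase.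

The medium comes last, with one solvent and then another. Going from the gas phase to a conductor-like polarizable continuum model of acetonitrile at B3LYP-D3(BJ)/def2-SVP, in electronic energy, moves the barrier, counted from the reactant at its lowest located minimum, by 0.7 kcal/mol, which counts as about the same, and going from the gas phase to the SMD (solvation model based on density) continuum model of acetonitrile at B3LYP-D3(BJ)/def2-SVP, in electronic energy, moves the barrier, counted from the reactant at its lowest located minimum, by 0.3 kcal/mol, which counts as about the same. For the second solvent, going from the gas phase to a conductor-like polarizable continuum model of toluene at B3LYP-D3(BJ)/def2-SVP, in electronic energy, moves the barrier, counted from the reactant at its lowest located minimum, by 0.4 kcal/mol, which counts as about the same, and going from the gas phase to the SMD (solvation model based on density) continuum model of toluene at B3LYP-D3(BJ)/def2-SVP, in electronic energy, moves the barrier, counted from the reactant at its lowest located minimum, by 0.1 kcal/mol, which counts as about the same.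

Where does the step lead? The step has a reaction energy in electronic energy between the minima at the two ends of the path at ωB97M-V/def2-TZVP//B3LYP-D3(BJ)/def2-SVP in the gas phase that comes to -36.0 kcal/mol. It also has a reaction energy in electronic energy between the minima at the two ends of the path at B3LYP-D3(BJ)/def2-SVP in the gas phase that comes to -34.9 kcal/mol.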